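The case starts from the drawing itself: `C[C:2](=[O:3])[C:7](c1ccco1)=[C:1]=[O:8].C[C:10]#[CH:5]>>C[c:2]1[o:3][c:10](C)[cH:5][c:1](=[O:8])[c:7]1-c1ccco1`. In the first reactant, `C[C:2](=[O:3])[C:7](c1ccco1)=[C:1]=[O:8]`, the carbon C7 carries three groups: a furan ring, an acetyl group and, through a double bond, the ketene carbon C1. The acetyl group places its carbonyl carbon C2, with a methyl group and the oxygen O3, right next to C7, and C1 holds the ketene oxygen O8. The second reactant, `C[C:10]#[CH:5]`, is an alkyne with two different ends: C10 bears a methyl group and C5 bears a hydrogen.

Comparing the two sides of the drawing, two bonds form. O3-C10 joins the acetyl oxygen to the methyl-bearing alkyne carbon, and C1-C5 joins the ketene carbon to the hydrogen-bearing alkyne carbon. The atoms O3, C2, C7 and C1 lie in a chain, and C10 and C5 bridge its two ends, so a ring closes. The product is drawn with a six-membered ring holding one oxygen atom. The furan ring stays on C7, and C1 keeps O8 as a carbonyl oxygen. In that drawing C2-C7 rises to a double bond, C5-C10 drops from a triple to a double bond, and O3-C2 and C7-C1 each drop to a single bond.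

The step drawn here, read from left to right, is a [4+2] cycloaddition of an alpha-oxoketene with an alkyne to a 4H-pyran-4-one.

Energies are given in electronic energy at B3LYP-D3(BJ)/def2-SVP in the gas phase, unless something else is named, and a barrier is counted from the complex of the two partners. Bond orders are Wiberg bond orders in the IAO basis.

On the climb, the pairs to look at are C1 with C5 and O3 with C10. At 25% of the stretch of the path in which the bonds change the electronic energy at B3LYP-D3(BJ)/def2-SVP in the gas phase is 19.3 kcal/mol above the complex of the two partners, with O3-C10 at 2.41 Å (bond order 0.07), C1-C5 at 2.04 Å (0.32).

Where does the transition state lie? The transition state comes at 30% of the stretch of the path in which the bonds change. How high is it? The climb to it comes out as a barrier of 19.6 kcal/mol in electronic energy above the complex of the two partners at B3LYP-D3(BJ)/def2-SVP in the gas phase. The same saddle point carries a barrier of 25.2 kcal/mol in electronic energy above the complex of the two partners at ωB97M-V/def2-TZVP//B3LYP-D3(BJ)/def2-SVP in the gas phase.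

How far have the bond changes come at this saddle point? Judged by how far the bond changes have come at the transition state, 23% on average (under 40% early, over 60% late), the transition state is early; the per cent of the stretch says where it lies on the way, which is another measure. Which of the two new bonds has come further there? C1-C5 is further along than O3-C10 at the transition state. Do the two new bonds change together or one after the other? Along the path O3-C10 lags behind C1-C5. Where on the stretch does each new bond reach the middle of its change? C1-C5 is half changed at 38% of the stretch of the path in which the bonds change, and O3-C10 is half changed at 64% of that stretch. Along the path the bonds change in one stage.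

Turn again to O3-C10 and C1-C5. At 98% of the stretch of the path in which the bonds change the electronic energy at B3LYP-D3(BJ)/def2-SVP in the gas phase is 39.9 kcal/mol below the complex of the two partners, with O3-C10 at 1.46 Å (bond order 0.99), C1-C5 at 1.49 Å (1.05). At 98% of that stretch the path is not yet at its end: the energy there lies 21.8 kcal/mol above the minimum at the product end of the path. For the whole step, the calculation gives a -61.7 kcal/mol reaction energy in electronic energy between the minima at the two ends of the path at B3LYP-D3(BJ)/def2-SVP in the gas phase. With the geometries unchanged, a better level, ωB97M-V/def2-TZVP, gives this step a reaction energy of -54.7 kcal/mol.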